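Which bonds have to be made and broken in `[cH:10]1[cH:3][n:1][n:9][cH:6][n:4]1.CC(C)[C:11](C)=[CH2:7]>>CC(C)[C@@:11]1(C)[C@H:6]2[N:9]=[N:1][C@H:3]([CH:10]=[N:4]2)[CH2:7]1`?

As drawn, from left to right, this step is a Diels-Alder reaction of an azine with an alkene.

Two bonds form, C3-C7 and C6-C11, and no bond breaks. All the other changes lie in bonds that join the same atoms on both sides.

Which molecule brings which atoms? The azine `[cH:10]1[cH:3][n:1][n:9][cH:6][n:4]1` is a six-membered ring of three nitrogens and three carbons. Going round it gives C3, N1, N9, C6, N4, C10, and back to C3. N1 and N9 are neighbours, N4 stands between C6 and C10, and each of the three ring carbons bears one hydrogen. The alkene `[CH2:7]=[C:11](C)C(C)C` supplies C7 and C11. C7 is a methylene end. C11 carries a methyl group and an isopropyl group.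

Which ring atoms take up the alkene? C3 and C6 stand opposite each other in the ring, with N1 and N9 on one side and C10 and N4 on the other. C3 bonds to the methylene end C7, and C6 bonds to the substituted end C11.

What happens to the bonds that remain? C7-C11 drops to a single bond. In the ring, C3-N1, N9-C6, C10-C3 and C6-N4 each drop to a single bond. N1-N9 rises to a double bond, and C10-N4 rises to a double bond.

What is new in the product `CC(C)[C@:11]1(C)[CH2:7][C@H:3]2[CH:10]=[N:4][C@@H:6]1[N:9]=[N:1]2`? C3 and C6 are now bridgeheads, each bearing one hydrogen, joined by three bridges of two atoms each: the azo unit of N1 and N9, the imine unit of C10 and N4, and the saturated pair C7 and C11. C11 is now a quaternary carbon.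

Electronic energies in the gas phase, barriers from the separated molecules; both levels on geometries from B3LYP-D3(BJ)/def2-SVP.

+0.5 kcal/mol: by so much this step's barrier moves from M06-2X/def2-TZVP, 22.1 kcal/mol, to ωB97M-V/def2-TZVP, 22.6 kcal/mol.

Its class, 221 steps computed alike, has a median of +0.3 kcal/mol for that change, with eight of ten from -0.1 kcal/mol to +0.6 kcal/mol: this step lies inside that span.

Between M06-2X/def2-TZVP and ωB97M-V/def2-TZVP the class's median move is small, +0.3 kcal/mol: on a next step of this class computed alike it is the allowance that counts: 0.4 kcal/mol around the barrier at M06-2X/def2-TZVP with the median added, as in eight of ten or more of these steps.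

On this step itself 22.1 kcal/mol with the median added gives 22.4 kcal/mol, 0.2 kcal/mol from the 22.6 kcal/mol at ωB97M-V/def2-TZVP: within that allowance.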